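Take the ring as drawn, `O=[C:5]1[CH2:9][C:8](c2cccc(F)c2)=[CH:4][CH2:2][O:3]1`. C5 carries the carbonyl oxygen and is joined to the ring oxygen O3, which puts the ester group inside the ring. Next to C5 sits the methylene C9, and next to O3 sits the methylene C2. Between these two methylenes lie C8 and C4, joined by a double bond, and the fluorophenyl group hangs on C8. The ring counts six atoms.

What has to happen to reach the products? C9-C5 and C2-O3 both break. C9-C8 and C4-C2 each rise to a double bond, O3-C5 rises to a double bond as well, and C8-C4 drops to a single bond. So O3, C5 and the carbonyl oxygen leave as carbon dioxide, `O=C=O`. The four carbons C9, C8, C4 and C2 stay behind as the diene `[CH2:2]=[CH:4][C:8](=[CH2:9])c1cccc(F)c1`, still bearing the fluorophenyl group on C8.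

Now, what would you expect from these structures alone? The forecaster pictured the reverse of a diene adding across a small partner, and it concluded that the step should run through a single transition state in one stage. The two breaking bonds should behave differently, though. The forecaster argued that stretching C2-O3 would put positive character on C2. That character was expected to spread through C4 and C8 onto C9 (a mistake, since C9 is saturated and the allyl unit ends at C8), and the fluorophenyl group should stabilise it further. The forecaster reasoned that C9-C5 would gain nothing from breaking until the carbon dioxide fragment had nearly formed. It concluded that C2-O3 should change ahead of C9-C5. The forecaster judged that the transition state should sit roughly midway along the path. The same positive character was expected to lower the barrier, and the forecaster estimated its height from the structures alone.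

Let us walk the path from the reactant end, and you need two conventions for that. Barriers are counted from the minimum at the reactant end of the path; unless something else is named they are given in electronic energy, in the gas phase, at B3LYP-D3(BJ)/def2-SVP. By bond order is meant the Wiberg bond order in the IAO basis, by charge the IAO charge.

Keep your eye on C9-C5 and C2-O3, the two bonds that must go. Here is where they stand at the opening of the stretch: 2% into the stretch of the path in which the bonds change, the electronic energy at B3LYP-D3(BJ)/def2-SVP in the gas phase stands at 11.8 kcal/mol above the minimum at the reactant end of the path; C9-C5 is 1.52 Å long (bond order 0.94), C2-O3 is 1.61 Å long (0.84).

How high is the top of the path? The calculation gives a barrier of 36.4 kcal/mol in electronic energy above the minimum at the reactant end of the path at B3LYP-D3(BJ)/def2-SVP in the gas phase. Right beside it stands a barrier of 41.9 kcal/mol in electronic energy above the minimum at the reactant end of the path at ωB97M-V/def2-TZVP//B3LYP-D3(BJ)/def2-SVP in the gas phase. As for the height, the blind forecast of 36.0 kcal/mol for the barrier in electronic energy above the minimum at the reactant end of the path at B3LYP-D3(BJ)/def2-SVP in the gas phase came out 0.4 kcal/mol too low, which counts as a hit.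

Where does that top lie? The transition state lies at 50% of the stretch of the path in which the bonds change. For its position, the blind forecast that the transition state would be central holds: judged by how far the bond changes have come, the transition state is central.

Now go on towards the products and look at the same two bonds again. On this side of the top, 76% into the stretch of the path in which the bonds change, the electronic energy at B3LYP-D3(BJ)/def2-SVP in the gas phase stands at 28.2 kcal/mol above the minimum at the reactant end of the path; C9-C5 is 2.03 Å long (bond order 0.29), C2-O3 is 2.44 Å long (0.06).

Which of the two bonds changes first, then? Compare the points at which each has gone through its midpoint: C2-O3 is half changed at 37% of the stretch of the path in which the bonds change, and C9-C5 is half changed at 63% of that stretch. On the sequence: the blind forecast that C2-O3 would change before C9-C5 along the path holds: along the path C9-C5 lags behind C2-O3.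

One question remains, the number of stages on the way from the ring to the two products. The forecast that the path would run in one stage holds: the path has a single stage.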